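`[CH:5]#[N+:3][S-:8].CS[CH:2]=[CH2:9]`

What does putting a cyanomethyl group on C5 in place of hydrogen do to this ring closure?

Let us begin with what the drawing tells us, taking the hydrogen member: `[CH:5]#[N+:3][S-:8].CS[CH:2]=[CH2:9]>>CS[C@@H:2]1[S:8][N:3]=[CH:5][CH2:9]1`. In `[CH:5]#[N+:3][S-:8]`, C5 carries a hydrogen and is triple-bonded to N3, and N3 in turn is bonded to S8. In the partner, `CS[CH:2]=[CH2:9]`, C2 bears the methylthio group and C9 is a bare methylene end. C5-C9 forms, S8-C2 forms, and C9-C2 drops to a single bond. In the product, C5 and N3 share a double bond. That product, `CS[C@H]1CC=NS1`, has a five-membered ring.

In the cyanomethyl member the molecule that carries C5 is `N#CC[C:5]#[N+:3][S-:8]`, and the partner is the same. The new group stands directly on C5, an atom that gains a bond, and its cyano group is held one methylene away from that atom.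

From these structures one would expect two effects to pull against each other. The forecaster reasoned that the cyano group would draw electrons through its methylene and lower the empty orbitals of the molecule that bears it. It argued that this pull should be diluted at one atom's remove. It expected bending the group away at C5 to cost more than bending a hydrogen away. The forecaster expected that penalty to outweigh the pull, and it expected the hydrogen member to have the lower barrier.

Energies come next, and the level is ωB97M-V/def2-TZVP//B3LYP-D3(BJ)/def2-SVP in the gas phase and the energies are given in electronic energy, unless something else is named; a barrier is counted from the separated molecules. The blind forecast that the hydrogen member would have the lower barrier does not hold: the barrier in electronic energy above the separated molecules at ωB97M-V/def2-TZVP//B3LYP-D3(BJ)/def2-SVP in the gas phase for the hydrogen member, 6.5 kcal/mol, is higher than that for the cyanomethyl member, 4.5 kcal/mol. On the size of the gap, the blind forecast of 1.5 kcal/mol for the gap by which the hydrogen member would lie below the other, both barriers taken in electronic energy above the separated molecules at ωB97M-V/def2-TZVP//B3LYP-D3(BJ)/def2-SVP in the gas phase, came out 3.5 kcal/mol too large. Set side by side in the calculation, the barrier in electronic energy above the separated molecules at ωB97M-V/def2-TZVP//B3LYP-D3(BJ)/def2-SVP in the gas phase of the cyanomethyl member lies 2.0 kcal/mol below that of the hydrogen member.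

Where does the change show at the transition state? By bond order is meant the Wiberg bond order in the IAO basis, by charge the IAO charge, at B3LYP-D3(BJ)/def2-SVP. The transition state is early in both members. At C5, the atom that carries the new group, the charge on C5 at the transition state of the cyanomethyl member, 0.11 e, is more positive than that at the transition state of the hydrogen member, -0.04 e. For the two forming bonds and the other reacting atoms, the two members are about the same in the mean share of their change in bond order that the two forming bonds have made, the charge on S8, the charge on C9, the charge on C2 and the synchronicity, all at the transition state.

Where does the path end? It ends in the ring, and the reaction energy in electronic energy between the separate, relaxed molecules of the two sides at ωB97M-V/def2-TZVP//B3LYP-D3(BJ)/def2-SVP in the gas phase for the cyanomethyl member, -60.7 kcal/mol, is lower than that for the hydrogen member, -54.5 kcal/mol.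

A second pair of barriers closes the comparison: the barrier in electronic energy above the separated molecules at B3LYP-D3(BJ)/def2-SVP in the gas phase for the cyanomethyl member, -1.6 kcal/mol, is lower than that for the hydrogen member, 0.3 kcal/mol.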